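The nitrone `COC(=O)C[N+:3](=[CH2:7])[O-:4]` has a methylene end at C7, with two hydrogens on it, and at the other end of the dipole stands the negatively charged oxygen O4. Both atoms are attached to the positively charged nitrogen N3, which also carries a methylene group linked to a methyl ester. The alkyne `Fc1c(F)c(F)c([C:5]#[CH:1])c(F)c1F` has a terminal carbon C1 with its hydrogen, and its inner carbon C5 carries the pentafluorophenyl ring. The two ends of the dipole can meet the two alkyne carbons in two ways, so the reaction has a fork. On the path named substituted carbon at carbon, `COC(=O)C[N+:3](=[CH2:7])[O-:4].Fc1c(F)c(F)c([C:5]#[CH:1])c(F)c1F>>COC(=O)C[N:3]1[CH2:7][C:5](c2c(F)c(F)c(F)c(F)c2F)=[CH:1][O:4]1`, C7-C5 and O4-C1 form, and C7-N3 drops to a single bond. On the path named substituted carbon at oxygen, `COC(=O)C[N+:3](=[CH2:7])[O-:4].Fc1c(F)c(F)c([C:5]#[CH:1])c(F)c1F>>COC(=O)C[N:3]1[CH2:7][CH:1]=[C:5](c2c(F)c(F)c(F)c(F)c2F)[O:4]1`, the pairing is crossed: C7-C1 and O4-C5 form, and C7-N3 again drops to a single bond. Each product is a five-membered ring with nitrogen and oxygen adjacent and a carbon-carbon double bond between C1 and C5. The pentafluorophenyl ring ends up on the carbon joined to C7 in one product and on the carbon joined to O4 in the other.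

The forecaster reasoned that the frontier orbital lobes of the alkyne would be larger on the terminal carbon C1. It reasoned that the bond from C7 would form first and furthest. Pairing C7 with C1 should place any developing charge or odd electron on C5, where the fluorinated ring could delocalise it. The forecaster judged that the small oxygen O4 would be the natural partner for the ring-bearing carbon C5. The forecaster thought that the electron-withdrawing ring would narrow this preference and would leave it in place. The forecaster expected that the path with the substituted carbon at oxygen would have the lower barrier.

The setting, unless another is named: electronic energy, ωB97M-V/def2-TZVP//B3LYP-D3(BJ)/def2-SVP, the gas phase, with a barrier measured from the separated molecules. For the two barriers, the blind forecast that the substituted carbon at oxygen path would have the lower barrier does not hold: the barrier in electronic energy above the separated molecules at ωB97M-V/def2-TZVP//B3LYP-D3(BJ)/def2-SVP in the gas phase on the substituted carbon at carbon path, 8.2 kcal/mol, and that on the substituted carbon at oxygen path, 8.5 kcal/mol, are about the same.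

The geometry of each saddle point comes next. In both paths the reacting atoms form a ring of five atoms at the transition state. The optimised structure on one path has lengths of 2.32 Å for C7-C5 and 2.03 Å for O4-C1 at the transition state of the substituted carbon at carbon path. The structure on the other path has lengths of 2.11 Å for C7-C1 and 2.29 Å for O4-C5 at the transition state of the substituted carbon at oxygen path. The bond orders are of Wiberg's kind, in the IAO basis and the charges are IAO charges, at B3LYP-D3(BJ)/def2-SVP. How far have the two new bonds come on each path? O4-C1 and C7-C5 are about equally far along at the transition state of the substituted carbon at carbon path, and at the transition state of the substituted carbon at oxygen path, O4-C5 is less advanced than C7-C1. On the position of the saddle points along the paths, the transition state is early in both paths.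

The two barriers can now be set side by side. The barrier in electronic energy above the separated molecules at ωB97M-V/def2-TZVP//B3LYP-D3(BJ)/def2-SVP in the gas phase of the substituted carbon at oxygen path and that of the substituted carbon at carbon path lie 0.3 kcal/mol apart, which counts as about the same. The substituted carbon at carbon path and the substituted carbon at oxygen path lie too close to name a winner.

What charges do the reacting atoms carry at the two saddle points? For the methylene end, the charge on C7 at the transition state of the substituted carbon at carbon path, -0.18 e, and that at the transition state of the substituted carbon at oxygen path, -0.18 e, are about the same. Of the other reacting atoms, one structure shows a charge of -0.41 e on O4 at the transition state of the substituted carbon at carbon path, a charge of -0.12 e on C5 and a charge of -0.11 e on C1. The counterpart on the other path shows a charge of -0.43 e on O4 at the transition state of the substituted carbon at oxygen path, a charge of -0.21 e on C1 and a charge of 0.00 e on C5.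

The paths end at the two rings `COC(=O)CN1CC(c2c(F)c(F)c(F)c(F)c2F)=CO1` and `COC(=O)CN1CC=C(c2c(F)c(F)c(F)c(F)c2F)O1`. For these two products, the reaction energy in electronic energy between the separate, relaxed molecules of the two sides at ωB97M-V/def2-TZVP//B3LYP-D3(BJ)/def2-SVP in the gas phase on the substituted carbon at oxygen path, -53.8 kcal/mol, is higher than that on the substituted carbon at carbon path, -56.4 kcal/mol. The level used for the geometries gives its own pair of barriers: the barrier in electronic energy above the separated molecules at B3LYP-D3(BJ)/def2-SVP in the gas phase on the substituted carbon at carbon path, 1.8 kcal/mol, and that on the substituted carbon at oxygen path, 1.9 kcal/mol, are about the same.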